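Read from the drawing, the reacting atoms of the imine `[CH2:1]=[N:5]c1ccccc1F` are N5 and C1, joined by a double bond: N5 bears an aromatic ring with a fluorine on the carbon adjacent to the point of attachment, and C1 is a methylene end with two hydrogens. Its partner is `[BH3-:9][NH3+:8]`, in which B9 and N8 are bonded to each other, B9 carries a formal negative charge, N8 carries a formal positive charge, and each of the two atoms bears three hydrogens. The reaction as drawn, with labels on the reacting atoms, is `[BH3-:9][NH3+:8].Fc1ccccc1[N:5]=[CH2:1]>>[BH2:9][NH2:8].Fc1ccccc1[NH:5][CH3:1]`. As drawn, from left to right, this step is a transfer of two hydrogens from an amine borane to an imine. The hydrogen H8 stands on N8 on the left and on N5 on the right: H8-N8 breaks and H8-N5 forms. The hydrogen H9 stands on B9 on the left and on C1 on the right: B9-H9 breaks and H9-C1 forms. These two new bonds lie at the two ends of the imine double bond, and C1-N5 drops to a single bond. On the product side, C1 is the carbon of a methyl group and N5 carries the former H8 in the secondary amine `CNc1ccccc1F`. The other product is `[BH2:9][NH2:8]`, in which B9 and N8 are formally neutral and each bears two hydrogens. Both reaction energies are differences between the separate, relaxed molecules of the two sides, product side less reactant side; in this class two molecules become two others; geometries, harmonic frequencies and energies are all computed at B3LYP-D3(BJ)/def2-SVP in the gas phase; free energies are for ideal gases at 298.15 K, each species at 1 atm. This step's reaction energy: -37.5 kcal/mol in electronic energy, -36.2 kcal/mol in free energy; the correction is +1.3 kcal/mol. This correction is made of +1.5 kcal/mol in zero-point energy and thermal enthalpy and -0.2 kcal/mol in the entropy term. Taking every class together, over 2,071 computed steps in which two molecules become two others, none larger than 23 non-hydrogen atoms, the median correction is +1.9 kcal/mol, four in five from +0.1 kcal/mol to +3.7 kcal/mol; without a class to go by, the estimate is the electronic reaction energy plus 1.9 kcal/mol, give or take 1.8 kcal/mol. A step run backwards has the opposite correction, though, so that estimate holds only for steps like those counted. For the 127 steps counted in this class alone the correction has a median of +1.8 kcal/mol and spans +1.1 kcal/mol to +2.8 kcal/mol in four cases of five; the step told here stands inside that range. The finer rule puts the reaction energy in free energy of a further step of the class at its electronic reaction energy plus 1.8 kcal/mol, margin 1.0 kcal/mol (how far that range reaches from its median); both margins are on the correction between the two kinds of energy, neither on the level's own error. Worked on this step, the rule by the count of molecules gives -35.6 kcal/mol; computed: -36.2 kcal/mol; 0.6 kcal/mol apart, inside the count's margin of 1.8 kcal/mol. The class's rule, worked likewise: -37.5 kcal/mol plus 1.8 kcal/mol gives -35.7 kcal/mol, 0.5 kcal/mol from the computed -36.2 kcal/mol, inside the class's margin of 1.0 kcal/mol; of the two the class's rule lands nearer.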